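How far has the migrating hydrogen got when this step reaches its transition state? The reaction as drawn is `CC[N+:8](=[CH2:1])[CH-:2][C:10]1=[C:4]([CH3:5])CCC1>>CC[N:8]([CH3:1])/[CH:2]=[C:10]1/CCC[C:4]1=[CH2:5]`. As drawn, from left to right, this step is a [1,6] shift of hydrogen from a methyl group, cis to the dipole on the far carbon of the vinyl group, to the methylene end of a vinyl azomethine ylide, giving an N-methyl-1-aminodiene.

Start with the reactant. N8 carries an ethyl group, a double bond to the methylene end C1 and a single bond to C2. N8 bears the formal plus charge and C2 the formal minus charge. The reactant contains a five-membered carbon ring. C2 is attached to the ring atom C10, C10 is double-bonded to the ring atom C4, and C4 carries the methyl carbon C5. H5 is one of the hydrogens on C5.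

Reading across to the product, H5-C1 forms and H5-C5 breaks. C5-C4 rises to a double bond, and C10-C2 rises to a double bond. C4-C10 drops to a single bond, and N8-C1 drops to a single bond. The product has no formal charges.

How long are the two bonds to H5 along the way? The hydrogen sets out with H5-C5 at 1.11 Å at the reactant end of the path and arrives with H5-C1 at 1.11 Å at the product end of the path. Between these ends, the optimised saddle point has 1.50 Å for H5-C1 and 1.30 Å for H5-C5 at the transition state.

How far has each of these bonds come? By bond order is meant the Wiberg bond order in the IAO basis, by charge the IAO charge, at B3LYP-D3(BJ)/def2-SVP. The saddle point carries a bond order of 0.37 for H5-C1 at the transition state and a bond order of 0.56 for H5-C5. H5-C1 stands at 37% of its change in bond order, and H5-C5 stands at 38% of its change in bond order. At the transition state, H5-C5 and H5-C1 are about equally far along, with a synchronicity of 0.98 at the transition state.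

What of the bonds around the moving hydrogen? The same structure has a bond order of 1.28 for C5-C4 at the transition state and a bond order of 1.39 for C10-C2. Beside them stand a bond order of 1.42 for C4-C10 and a bond order of 1.22 for N8-C1.

Does the charge on the hydrogen shift on its way across? The computed values are 0.13 e on H5 at the reactant end of the path and 0.14 e on H5 at the transition state.

Where does this point lie between reactant and product? This is an early transition state. Do the bonds change in separate phases? Along the path the bonds change in one stage.

How high is the climb, and where does the step end? Unless something else is named, barriers are counted from the reactant at its lowest located minimum and given in free energy (harmonic, 1 atm), in the gas phase, at ωB97M-V/def2-TZVP//B3LYP-D3(BJ)/def2-SVP. The calculation gives a 7.8 kcal/mol barrier above the reactant at its lowest located minimum, in free energy (harmonic, 1 atm) at ωB97M-V/def2-TZVP//B3LYP-D3(BJ)/def2-SVP in the gas phase. For the end of the step, it finds a reaction energy of -22.3 kcal/mol between the reactant and the product, each at its lowest located minimum, in free energy (harmonic, 1 atm) at ωB97M-V/def2-TZVP//B3LYP-D3(BJ)/def2-SVP in the gas phase.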